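Which bonds have to be made, and which broken, in `C/[N:9]=[N+:6](\C)[N-:8]C(=O)C(F)(F)F.C[C:3](C)=[CH2:1]>>C[N:9]1[N:6](C)[N:8](C(=O)C(F)(F)F)[C:3](C)(C)[CH2:1]1`?

As drawn, from left to right, this step is a 1,3-dipolar cycloaddition of an azimine to an alkene.

What has to be made? N9-C1 forms and N8-C3 forms, and these two new bonds join the ends of a nitrogen chain to the two carbons of the alkene. What gives way? N9-N6 drops to a single bond, and C1-C3 drops to a single bond. No bond breaks as drawn.

What do the two molecules carry at these atoms? The azimine is a chain of three nitrogens, N9, N6 and N8. N9 bears a methyl group and is double-bonded to N6. N6, the middle atom, bears a second methyl group and the formal positive charge. N8 bears the formal negative charge and an acyl group, whose carbonyl carbon is bonded to a trifluoromethyl group. The alkene has a methylene end, C1, and at its other end C3, which bears two methyl groups.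

What does the product look like? It is a ring of five atoms, running N9, N6, N8, C3, C1, with single bonds all round and no formal charge. The acylated nitrogen N8 stands next to C3 with its two methyl groups, and the methylated nitrogen N9 stands next to the methylene carbon C1.

The geometries are those optimised in the gas phase, and a solvent model enters by single-point energies on them; one level serves throughout, B3LYP-D3(BJ)/def2-SVP, and the energies are electronic; a barrier is counted from the separated molecules. For this step the calculation gives a barrier of 7.0 kcal/mol in the gas phase and of 9.3 kcal/mol in a conductor-like polarizable continuum model of toluene; the shift with the change of medium is +2.3 kcal/mol. With 203 steps of this class counted, the shift of the barrier has +2.3 kcal/mol as its median and +1.0 kcal/mol to +3.5 kcal/mol as the span of eight in ten; this step, itself counted, lies within that span. Where a further step of this class comes in, the barrier in the conductor-like model of toluene is estimated as the one in the gas phase plus 2.3 kcal/mol, the margin being 1.3 kcal/mol (so far does the span reach from its median); the margin speaks of the shift alone and leaves open whether the continuum model is right; at 1.3 kcal/mol the margin is over half of the median's 2.3 kcal/mol: the rule says which way the barrier shifts rather than how far. Put to this step, the rule gives 7.0 kcal/mol plus 2.3 kcal/mol, or 9.3 kcal/mol: to the tenth the barrier computed in the conductor-like model of toluene; the barrier in the gas phase, left as it is, lies 2.3 kcal/mol from the value computed in the conductor-like model of toluene. On the same geometries the more reliable ωB97M-V/def2-TZVP gives this step a gas-phase barrier of 14.7 kcal/mol.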